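The first thought on seeing these structures goes to the single bond between the two methylene carbons: `C/[CH:3]=[CH:8]/[CH2:5][CH2:1]/[CH:7]=[CH:6]/c1ccc(F)cc1>>C[C@H:3]([CH:8]=[CH2:5])[C@@H:6](c1ccc(F)cc1)[CH:7]=[CH2:1]`. The bond C5-C1 breaks, and the new bond C3-C6 forms between the two outer alkene carbons. As drawn, from left to right, this step is a Cope rearrangement. As drawn, C3-C8 drops to a single bond and C8-C5 rises to a double bond. On the other side, C7-C6 drops to a single bond and C1-C7 rises to a double bond. A methyl group sits on C3, and a fluorinated aryl group sits on C6. The transition state in question is a boat: the six atoms C3, C8, C5, C1, C7 and C6 lie roughly as in the boat form of cyclohexane, not as in its chair form.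

The forecaster reasoned that the boat would be the less favourable shape for this process. It argued that the two three-carbon halves would be forced into closer contact, with C8 and C7 pushed toward each other and repulsion added to the cost of reorganising the bonds. The forecaster expected the aryl group on C6 to delocalise partial radical character strongly and the methyl group on C3 to do so weakly. That delocalisation should lower the barrier somewhat. The forecaster argued that the step would be uphill because the product would give up the conjugation of the double bond with the aryl ring and would create two adjacent substituted stereocentres. An uphill step should pull the transition state toward the product side and keep the barrier high. The forecaster judged the barrier by setting the boat penalty, the aryl stabilisation and the uphill energy against one another. The forecaster expected C3-C6 to be long because it would carry both substituents. The bond C5-C1 between unsubstituted carbons should be shorter. Overall the transition state should look balanced between reactant and product.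

The energies come next. Energies are given in electronic energy at ωB97M-V/def2-TZVP//B3LYP-D3(BJ)/def2-SVP in the gas phase and a barrier is counted from the reactant at its lowest located minimum, unless something else is named. For the whole step the calculation gives a 5.0 kcal/mol reaction energy in electronic energy between the reactant and the product, each at its lowest located minimum at ωB97M-V/def2-TZVP//B3LYP-D3(BJ)/def2-SVP in the gas phase. The climb to the saddle point comes out as a 47.7 kcal/mol barrier in electronic energy above the reactant at its lowest located minimum at ωB97M-V/def2-TZVP//B3LYP-D3(BJ)/def2-SVP in the gas phase. The blind forecast of 40.0 kcal/mol for the barrier in electronic energy above the reactant at its lowest located minimum at ωB97M-V/def2-TZVP//B3LYP-D3(BJ)/def2-SVP in the gas phase proved 7.7 kcal/mol too low.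

The optimised saddle point has a single imaginary frequency of 379i cm-1, and C3-C6 makes up 48% of the stretching of the two forming and breaking bonds in the imaginary mode. The new bond C3-C6 reaches a C3-C6 distance of 1.57 Å at the product end of the path, and the saddle point has a C3-C6 distance of 2.34 Å at the transition state. The forecast of 2.35 Å for C3-C6 proved 0.01 Å too long, which counts as a hit. The bond C5-C1 enters the path with a C5-C1 distance of 1.55 Å at the reactant end of the path, and the saddle point has a C5-C1 distance of 2.42 Å at the transition state. For this breaking bond, the forecast of 2.05 Å for C5-C1 proved 0.37 Å too short. C5-C1 at the transition state, 2.42 Å, is longer than C3-C6, 2.34 Å.

The next question is how far each bond has come, and here bond orders are Wiberg bond orders in the IAO basis and charges are IAO charges, at B3LYP-D3(BJ)/def2-SVP. The two bonds that form and break carry a bond order of 0.34 for C3-C6 at the transition state and a bond order of 0.27 for C5-C1. Around C8 the computed structure has a bond order of 1.55 for C8-C5 and a bond order of 1.41 for C3-C8. Around C7 it has a bond order of 1.58 for C1-C7 and a bond order of 1.36 for C7-C6. C3-C6 stands at 36% of its change in bond order, while C5-C1 stands at 73% of its change in bond order. Along the path the bonds change in one stage, and along the path C5-C1 changes before C3-C6. On average the two forming and breaking bonds stand at 54% of their change in bond order at the transition state, with a synchronicity of 0.66 at the transition state. As to the position of the transition state on the path, the blind forecast that the transition state would be central holds: the saddle point is central.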